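`C/[N+:5]([CH2-:2])=[CH:7]/[C:3](C)=O.FC(F)(F)[C:1]#[CH:6]>>C[N:5]1[CH2:2][CH:6]=[C:1](C(F)(F)F)[C@@H:7]1[C:3](C)=O`

`C/[N+:5]([CH2-:2])=[CH:7]/[C:3](C)=O.c1ccc([C:1]#[CH:6])nc1>>C[N:5]1[CH2:2][CH:6]=[C:1](c2ccccn2)[C@H:7]1[C:3](C)=O`

Taken from left to right as drawn, the one reaction is a 1,3-dipolar cycloaddition of an azomethine ylide to an alkyne and so is the other.

The trifluoromethyl member and the 2-pyridyl member start from the same azomethine ylide. In it, N5 bears a methyl group, a formal positive charge and a double bond to C7, C2 is a methylene end with a formal negative charge, and C7 carries an acetyl group through C3. The other molecule on the left-hand side of each reaction is a terminal alkyne, with the triple bond C1-C6, a hydrogen on C6 and the varied group on C1. Each right-hand side is one neutral molecule with a five-membered ring. That ring runs from N5 through C2, C6, C1 and C7 and back to N5. Two new bonds stand there in both members, C7-C1 and C2-C6. The triple bond C1-C6 of the left-hand side is a double bond on the right-hand side, the double bond between N5 and C7 is a single bond, and the formal charges on N5 and C2 are gone. No pair of atoms bonded on the left-hand side is unbonded on the right-hand side. The one group that differs is the group on C1. In the trifluoromethyl member it is joined to C1 through its own carbon, and in the 2-pyridyl member through the ring carbon next to the pyridine nitrogen. On both sides of each reaction this group stands directly on C1, an atom whose bonds change: on the left-hand side C1 is an alkyne carbon, and on the right-hand side it is a ring carbon bonded to C7 and double-bonded to C6.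

One definition serves both members: right-hand side less left-hand side, taken between the separate, relaxed molecules of the two sides; structures are not part of the comparison: reactants and products are the gas-phase ones in both media; lower means more negative or less positive, and a lower member is named only where the two differ by more than 1.0 kcal/mol; what is compared throughout is the electronic reaction energy at B3LYP-D3(BJ)/def2-SVP.

The trifluoromethyl member has a reaction energy of -76.3 kcal/mol in the gas phase, the 2-pyridyl member one of -73.5 kcal/mol; the trifluoromethyl member's reaction energy is the lower of the two, by 2.8 kcal/mol.

In a conductor-like polarizable continuum model of toluene the reaction energy of the trifluoromethyl member is -73.7 kcal/mol and that of the 2-pyridyl member -69.5 kcal/mol, so that the trifluoromethyl member lies 4.2 kcal/mol lower.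

Run the 2-pyridyl member's reaction forwards and the trifluoromethyl member's backwards, on paper: the energy of that exchange is the 2-pyridyl member's reaction energy less the trifluoromethyl member's.

Between the gas phase and the conductor-like model of toluene the shifts in reaction energy are +2.6 kcal/mol for the trifluoromethyl member, +4.0 kcal/mol for the 2-pyridyl member; the difference reads +2.8 kcal/mol in the gas phase and +4.2 kcal/mol in the conductor-like model of toluene and so changes by 1.4 kcal/mol.

From 374 reactions of this class 545 pairs were formed and counted: this change of medium shifts a reaction energy by 2.3 kcal/mol and the difference within a pair by 0.4 kcal/mol, median sizes; in eight pairs out of ten the difference changes by at most 0.8 kcal/mol; of 468 pairs with a lower member in the gas phase, that member is still the lower in the conductor-like model of toluene in 462, the other one in none, and the call is too close in 6; that count includes this pair.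

If a further pair from the class is to be judged, the difference in the gas phase serves as the estimate in the conductor-like model of toluene, to within 0.8 kcal/mol eight times out of ten; the lower member stays the lower in 462 of 468 pairs that can be ranked; the 0.4 kcal/mol of a difference compares with 2.3 kcal/mol for a reaction energy on its own: at least double; whether the continuum model is right in itself, these counts do not say.

This pair's own difference changes by 1.4 kcal/mol between the two settings, outside the rule's 0.8 kcal/mol; the ranking is the same both times: the trifluoromethyl member lies lower in the gas phase and in the conductor-like model of toluene.

How often such an estimate holds was counted on some computed cases of the class; for further cases it may hold less often.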